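The step under study is `CO[Si](OC)(OC)/[CH:4]=[CH:2]\[CH2:5][O:9][CH:6]=[CH2:3]>>CO[Si](OC)(OC)[C@H:4]([CH2:3][CH:6]=[O:9])[CH:2]=[CH2:5]`. Reading the reactant from left to right, a trimethoxysilyl group sits on C4, and C4 is joined by a double bond to C2. C2 carries the methylene carbon C5, which is bonded to the ether oxygen O9. On the other side of O9 stands a vinyl group: C6 is bonded to the oxygen, and C3 is its methylene end. The six atoms C4, C2, C5, O9, C6 and C3 thus make an open chain with a double bond at each end. In the product, C4 carries the silyl group, C2 and C3. C2 and C5 make up a vinyl group, and C3 leads on to C6, an aldehyde carbon doubly bonded to O9.

As drawn, C3-C4 forms and O9-C5 breaks. The new bond joins the two outer atoms of the chain, the silyl-bearing carbon and the methylene end of the vinyl group, and the bond that is lost lies in the middle of that chain. In the same step C6-O9 rises to a double bond and C5-C2 rises to a double bond, and C3-C6 drops to a single bond and C2-C4 drops to a single bond. As drawn, from left to right, this step is a Claisen-type [3,3]-sigmatropic rearrangement of an allyl vinyl or allyl aryl ether, sulfide or amine.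

In the calculation the reacting atoms form a ring of six atoms at the transition state, in a chair shape. The path runs in one stage. Throughout, energies are given in electronic energy at B3LYP-D3(BJ)/def2-SVP in the gas phase, unless something else is named, and a barrier is counted from the minimum at the reactant end of the path. Likewise, by bond order is meant the Wiberg bond order in the IAO basis, by charge the IAO charge.

Along the path, the pairs to watch are C3 with C4, which have to join, and O9 with C5, which have to part. At 27% of the stretch of the path in which the bonds change the electronic energy at B3LYP-D3(BJ)/def2-SVP in the gas phase is 22.6 kcal/mol above the minimum at the reactant end of the path, with C3-C4 at 2.50 Å (bond order 0.16), O9-C5 at 1.75 Å (0.64).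

Where does the transition state lie? The transition state comes at 41% of the stretch of the path in which the bonds change. How far have the bond changes come there? Judged by how far the bond changes have come at the transition state, 42% on average (under 40% early, over 60% late), the transition state is central; the per cent of the stretch says where it lies on the way, which is another measure. How high does the path climb? The calculation gives a barrier in electronic energy above the minimum at the reactant end of the path at B3LYP-D3(BJ)/def2-SVP in the gas phase that comes to 25.4 kcal/mol. Beside it stands a barrier in electronic energy above the minimum at the reactant end of the path at ωB97M-V/def2-TZVP//B3LYP-D3(BJ)/def2-SVP in the gas phase that comes to 31.3 kcal/mol.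

Past the saddle point, the same two pairs come back into view: C3 with C4, and O9 with C5. At 73% of the stretch of the path in which the bonds change the electronic energy at B3LYP-D3(BJ)/def2-SVP in the gas phase is 14.0 kcal/mol above the minimum at the reactant end of the path, with C3-C4 at 1.99 Å (bond order 0.70), O9-C5 at 2.25 Å (0.12). At 73% of that stretch the path is not yet at its end: the energy there lies 28.7 kcal/mol above the minimum at the product end of the path. The step has a -14.7 kcal/mol reaction energy in electronic energy between the minima at the two ends of the path at B3LYP-D3(BJ)/def2-SVP in the gas phase.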